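`C=[C:4]([CH:3]=O)/[C:8](N)=[CH:5]\C`

Four carbons make up the ring in which everything happens: C3, C4, C8 and C5. In the starting material `C=[C:4]([CH:3]=O)/[C:8](N)=[CH:5]\C` the aldehyde carbon C3 hangs on C4, C4 is joined to C8, the carbon that bears the amino group, and C8 is doubly bonded to C5, which carries a methyl group. The formyl group moves across this frame. C3-C5 forms and C4-C3 breaks. As drawn, C8-C4 rises to a double bond and C8-C5 drops to a single bond, and C4 ends up as the middle carbon of an allene. The whole change reads `C=[C:4]([CH:3]=O)/[C:8](N)=[CH:5]\C>>C=[C:4]=[C:8](N)[CH:5](C)[CH:3]=O`.

Is there a fork? The bonds that change are the same four on both routes, and the transition state closes the same ring of four atoms. The two routes go by the names path 1 and path 2. Path 1 ends at `C=[C:4]=[C:8](N)[CH:5](C)[CH:3]=O`, written with no stereo mark at C5. Path 2 ends at `C=[C:4]=[C:8](N)[C@@H:5](C)[CH:3]=O`, where C5, now holding four different groups, is drawn with a defined configuration. That hand is arbitrary: the two paths are one and the same reaction, which gives both enantiomers from the achiral starting material. Any gap between the numbers for the two paths comes only from the shapes of the structures computed, not from the hand or stereo mark drawn. Three questions are open. How far has the formyl carbon travelled at each saddle point? How high is each barrier? What, if anything, sets the two saddle points apart?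

Take the geometry of path 1. The formyl carbon is held between its old and its new partner, and in the optimised structure C3-C5 at the transition state of path 1, 1.75 Å, and C4-C3, 1.74 Å, are about the same. Path 2 has the same pair of distances to ask about: C3-C5 at the transition state of path 2, 1.75 Å, and C4-C3, 1.74 Å, are about the same.

Distances alone do not tell how far each bond has changed. A word on bookkeeping is needed here: the charges are IAO charges and the bond orders are of Wiberg's kind, in the IAO basis, at B3LYP-D3(BJ)/def2-SVP. By that measure, at the transition state of path 1, C4-C3 is less advanced than C3-C5. On the other route, C3-C5 is further along than C4-C3 at the transition state of path 2. As for the place of the saddle point along the way, the transition state is central in both paths.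

Now the energies, with the convention stated once: unless something else is named, an energy here is an electronic energy at ωB97M-V/def2-TZVP on geometries from B3LYP-D3(BJ)/def2-SVP in the gas phase, and a barrier is counted from the minimum at the reactant end of the path. For the climb from the common starting structure, the calculation finds that the barrier in electronic energy above the minimum at the reactant end of the path at ωB97M-V/def2-TZVP//B3LYP-D3(BJ)/def2-SVP in the gas phase on path 1, 56.9 kcal/mol, and that on path 2, 56.9 kcal/mol, are about the same. At the geometry's own level path 1 shows a 55.6 kcal/mol barrier in electronic energy above the minimum at the reactant end of the path at B3LYP-D3(BJ)/def2-SVP in the gas phase on path 1. Path 2 has a 55.6 kcal/mol barrier in electronic energy above the minimum at the reactant end of the path at B3LYP-D3(BJ)/def2-SVP in the gas phase on path 2. What does the allene product give back? Between the end points, the reaction energy in electronic energy between the minima at the two ends of the path at ωB97M-V/def2-TZVP//B3LYP-D3(BJ)/def2-SVP in the gas phase on path 1, 14.5 kcal/mol, and that on path 2, 14.5 kcal/mol, are about the same.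

What is there to tell the two saddle points apart? Set side by side, the two paths are about the same in the C3-C5 distance, the C4-C3 distance, the charge on C3, the charge on C4 and the charge on C5, all at the transition state. For the gap itself, the barrier in electronic energy above the minimum at the reactant end of the path at ωB97M-V/def2-TZVP//B3LYP-D3(BJ)/def2-SVP in the gas phase of path 2 and that of path 1 lie 0.0 kcal/mol apart, which counts as about the same. The computed verdict is that path 1 and path 2, which are the same reaction, lie too close to tell apart.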